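`C/[N:5]=[CH:2]/[CH:3]=[C:8](/c1cccc([N+](=O)[O-])c1)[CH3:6]>>C[NH:5]/[CH:2]=[CH:3]\[C:8](c1cccc([N+](=O)[O-])c1)=[CH2:6]`

`CC(C)C/[C:8](=[CH:3]/[CH:2]=[N:5]/C)[CH3:6]>>CC(C)C[C:8](/[CH:3]=[CH:2]\[NH:5]C)=[CH2:6]`

Taken from left to right as drawn, each of the two reactions is a [1,5] sigmatropic shift of hydrogen from a methyl group, cis to the imine carbon and facing the lone pair of nitrogen, to the nitrogen of a 1-azadiene, giving a dienamine.

The two reactions differ in the group on C8: the 3-nitrophenyl member carries a 3-nitrophenyl group there, the isobutyl member an isobutyl group. On the left-hand side of each reaction stands an imine with N5 double-bonded to C2, C2 joined to C3, and a double bond from C3 to C8. C8 also bears a methyl group, C6, and H6 is one of the hydrogens of that methyl group. On the right-hand side stands a dienamine in which the former H6 stands on N5 and C6 is a terminal methylene carbon. The H6-N5 bond is new on the right-hand side, and the H6-C6 bond is gone. C2-N5 drops to a single bond, and C8-C3 drops to a single bond. C3-C2 rises to a double bond, and C6-C8 rises to a double bond. The varied group is bonded to C8 on both sides, and C8 is an atom whose bonds change. In the 3-nitrophenyl member a ring carbon is bonded to C8, and the nitro group stands at a meta position of that ring, away from the atoms whose bonds change. In the isobutyl member a methylene carbon is bonded to C8, and the branching carbon stands next to that methylene carbon, two bonds from C8.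

Both reaction energies are defined alike: the difference between the reactant and the product, each at its lowest located minimum, with the left-hand side subtracted; lower means further towards the negative; at 1.0 kcal/mol or less apart, two reaction energies are too close to call; what is compared throughout is the reaction energy at B3LYP-D3(BJ)/def2-SVP in the gas phase; neither kind of energy has structures of its own: structures and harmonic frequencies are those of B3LYP-D3(BJ)/def2-SVP; zero-point correction means adding, for each molecule, the energy that its harmonic vibrations keep at absolute zero.

Taken in electronic energy, the reaction energy is 2.0 kcal/mol in the 3-nitrophenyl member's case and 4.6 kcal/mol in the isobutyl member's; the 3-nitrophenyl member's reaction energy is the lower of the two, by 2.6 kcal/mol.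

For the reaction energy in the zero-point-corrected energy the calculation returns 2.8 kcal/mol for the 3-nitrophenyl member and 5.6 kcal/mol for the isobutyl member: a difference of 2.8 kcal/mol, and the 3-nitrophenyl member lies lower.

The difference, the isobutyl member's reaction energy less the 3-nitrophenyl member's, is itself a reaction energy: that of a formal exchange, the isobutyl member's reaction run forwards and the 3-nitrophenyl member's run backwards.

As the kind of energy changes, the 3-nitrophenyl member's reaction energy shifts by +0.8 kcal/mol, the isobutyl member's by +1.0 kcal/mol; with its sign, the difference is +2.6 kcal/mol before and +2.8 kcal/mol after the change, 0.2 kcal/mol apart.

The count for this class covers 146 pairs built from 120 reactions: a reaction energy shifts by 0.9 kcal/mol in the median, a difference by 0.1 kcal/mol (sizes only); eight in ten differences change by 0.3 kcal/mol at most; a lower member is named in electronic energy in 95 pairs; in the zero-point-corrected energy that member stays lower in 88, gives way in none, and the call is too close in 7; this pair is one of the pairs counted for the class.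

Given a further pair from this class, take the difference in the zero-point-corrected energy to be its value in electronic energy: within 0.3 kcal/mol of that value eight times out of ten; the lower member stays the lower in 88 of 95 pairs that can be ranked; one reaction energy alone shifts by 0.9 kcal/mol in the median, at least double the 0.1 kcal/mol of a difference; what is measured is the change of the kind of energy, not the error of the harmonic treatment.

Held against that rule, this pair's difference changes by 0.2 kcal/mol, within the rule's 0.3 kcal/mol; the ranking is the same both times: the 3-nitrophenyl member lies lower in electronic energy and in the zero-point-corrected energy.

How often such an estimate holds was counted on some computed cases of the class; for further cases it may hold less often.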